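Exam question: for the step `CO[C:9]1=[C:3](OC)[C@H:8](C(F)F)[C:1]1=O>>CO[C:9](/[C:3](OC)=[CH:8]/C(F)F)=[C:1]=O`, name the bonds that change, place the transition state on the path and give the height of the barrier.

The drawn structures call for one bond to break and none to form: C1-C8 is lost. In the same step, C9-C3 drops to a single bond, C3-C8 rises to a double bond and C1-C9 rises to a double bond. The reactant `CO[C:9]1=[C:3](OC)[C@H:8](C(F)F)[C:1]1=O` holds a four-membered ring. Its atoms run C1, C9, C3, C8 and back to C1. C1 carries the carbonyl oxygen, C9 and C3 are the two ends of the ring double bond and each bears a methoxy group, and C8 bears one hydrogen and the difluoromethyl group. C8 is drawn as a stereocentre. In the product `CO[C:9](=[C:1]=O)/[C:3](=[CH:8]/C(F)F)OC` the chain runs from the oxygen on C1 through C9 and C3 to C8. C1 is now doubly bonded to both its oxygen and C9, and C3 is doubly bonded to C8. Both methoxy groups stay where they were, on C9 and C3, and the difluoromethyl group stays on C8. Reactant and product are isomers: one molecule goes to one molecule, with no atom gained or lost.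

The step drawn here, read from left to right, is an electrocyclic ring opening of a cyclobutenone to a vinylketene. The path has a single stage. Here the level is B3LYP-D3(BJ)/def2-SVP in the gas phase, energies are told in electronic energy and a barrier is measured from the minimum at the reactant end of the path, save where something else is named. The bond orders are of Wiberg's kind, in the IAO basis.

The bond to watch along the path is C1-C8, the link between the carbonyl carbon and the carbon that bears the difluoromethyl group. 2% of the way along the stretch of the path in which the bonds change, the electronic energy at B3LYP-D3(BJ)/def2-SVP in the gas phase lies 11.6 kcal/mol above the minimum at the reactant end of the path; C1-C8 measures 1.64 Å (bond order 0.84).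

Where does the transition state lie? The transition state lies at 58% of the stretch of the path in which the bonds change. How high does it stand? The calculation finds a 26.1 kcal/mol barrier at B3LYP-D3(BJ)/def2-SVP in the gas phase, in electronic energy, above the minimum at the reactant end of the path. Beside that figure stands a 29.3 kcal/mol barrier at ωB97M-V/def2-TZVP//B3LYP-D3(BJ)/def2-SVP in the gas phase, in electronic energy, above the minimum at the reactant end of the path. How far has C1-C8 moved in bond order at the transition state? At the transition state the breaking bond stands at 66% of its change in bond order; under 40% counts as early and over 60% as late, so it is late; the per cent of the stretch measures something else, the place on the way.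

Beyond the transition state, the atoms to look at are again C1 and C8. 97% of the way along the stretch of the path in which the bonds change, the electronic energy at B3LYP-D3(BJ)/def2-SVP in the gas phase lies 21.4 kcal/mol above the minimum at the reactant end of the path; C1-C8 measures 2.64 Å (bond order 0.10). The point at 97% of that stretch is not the path's end: its energy stands 4.3 kcal/mol above the minimum at the product end of the path. The calculation gives a reaction energy of 17.1 kcal/mol at B3LYP-D3(BJ)/def2-SVP in the gas phase, in electronic energy, between the minima at the two ends of the path.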